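We draw the step on the board: `c1ccc(Sc2cc(C(N3Cc4c(cccc4)C3)=O)c(OC[CH:4]=[CH2:8])[c:3]c2O)cc1OC>>c1c2CN(Cc2ccc1)C(=O)c1c2OC[CH:4][CH2:8][c:3]2c(O)c(Sc2cc(OC)ccc2)c1`. On the hydroxyl-bearing ring, C3 stands between the carbon that carries the hydroxyl group and the carbon that carries the allyl ether oxygen. The amide group sits on the ring carbon next to that ether carbon, and the thioether sits on the ring carbon next to the hydroxyl carbon. In the allyl group, C4 is the inner alkene carbon and C8 is the methylene end. The bond that forms is C8-C3, and C8-C4 drops to a single bond. Read left to right, the step is a six-membered ring closure by an aryl radical on an allyl group.

What would one expect from the structures alone? The forecaster reasoned that the aryl radical would be very reactive, with its unpaired electron in an in-plane orbital of strong s character. It expected a strongly exothermic step, since a new sigma bond would replace a weak pi bond. The forecaster concluded that the transition state should be early. It also expected a penalty from the tether, which would have to bring C8 onto the axis of the radical orbital. The forecaster reasoned that the amide group would restrict how the allyl chain could orient itself. An early transition state should leave the forming bond long, and the ring constraint should tighten it slightly.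

Now we look at the saddle point. The optimised structure has a C8-C3 length of 2.34 Å at the transition state and a C8-C4 distance of 1.34 Å at the saddle point. The forecast of 2.30 Å for C8-C3 is 0.04 Å shorter than the calculated value. On the reactant side we read a C8-C4 distance of 1.32 Å at the start of the path. On the product side we read a C8-C4 distance of 1.48 Å at the product end and a C8-C3 distance of 1.51 Å in the path's last minimum.

How high is the climb? Energies and geometries were produced by OrbMol v2 (a neural network potential). From here on, the measure is gas-phase electronic energy, from the minimum at the start of the path. For this step we find a barrier that comes to 5.7 kcal/mol. The blind forecast of 7.5 kcal/mol for the barrier lies 1.8 kcal/mol over the calculated value. And where does the step end? Our last entry on the board is a -42.3 kcal/mol reaction energy from one end of the path to the other. The path was traced from one initial conformer. The potential imitates ωB97M-V with def2-TZVPD.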